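`c1ccc(-c2cc[n:7][c:3]([N:6]=[N+:5]=[N-:9])c2)cc1`

An azide group sits on C3 of a pyridine ring, C3 is the ring carbon right next to the ring nitrogen N7, and a phenyl group sits on the ring carbon across the ring from N7: `c1ccc(-c2cc[n:7][c:3]([N:6]=[N+:5]=[N-:9])c2)cc1>>c1ccc(-c2cc[n:7]3[n:9][n:5][n:6][c:3]3c2)cc1`. The step drawn here, read from left to right, is an azide-tetrazole ring closure.

On the left-hand side the azide is a chain of three nitrogens. N6 is bonded to C3, N5 stands in the middle with a formal plus charge, and N9 is the free end with a formal minus charge. N6 and N5 are joined by a double bond, and so are N5 and N9, while C3-N6 is a single bond as drawn. N7 has two ring neighbours, C3 and a ring carbon bearing a hydrogen, and it has no bond to the azide chain. The other ring neighbour of C3 also bears a hydrogen, and it links C3 to the phenyl-bearing carbon. That carbon is two bonds from C3 and three bonds from N7.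

C3 holds both N6 and N7, so a bond from N9 to N7 closes a ring. N7-N9 is the one new bond as drawn. No atom leaves and no hydrogen moves, so the product is an isomer of the azide. The new ring has five atoms, C3, N6, N5, N9 and N7, and it shares the C3-N7 bond with the six-membered ring. N7 now bears three ring bonds at the fusion of the two rings, and the formal charges on N5 and N9 are gone. C3-N6 gains double-bond character. N5-N9, a double bond in the azide, is now a bond of the new ring.

The geometries come from B3LYP-D3(BJ)/def2-SVP; the barriers, electronic energies in the gas phase, count from the reactant at its lowest located minimum. 21.2 kcal/mol at B3LYP/def2-SVP, 20.5 kcal/mol at B3LYP-D3(BJ)/def2-SVP: this step's barrier moves by -0.7 kcal/mol between the two. Of its class 355 steps are computed alike: for them that move has a median of -0.6 kcal/mol, and eight of ten lie between -1.0 kcal/mol and -0.5 kcal/mol: this step lies inside that span. For a next step of this class computed alike: add the class's median to the barrier at B3LYP/def2-SVP and allow for 0.4 kcal/mol: so near the sum came to the barrier at B3LYP-D3(BJ)/def2-SVP in eight of ten or more of these steps. Tried on this step: 20.6 kcal/mol expected, 20.5 kcal/mol found at B3LYP-D3(BJ)/def2-SVP: off by 0.1 kcal/mol, inside the allowance.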